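The bonds to make and break can be read from the drawing: `O=[C:3]1[CH2:1][C@H:4](c2ccc(C(F)(F)F)cc2)[CH2:9]1>>O=[C:3]=[CH2:1].FC(F)(F)c1ccc([CH:4]=[CH2:9])cc1`. Inside the four-membered ring, C1-C4 and C9-C3 break. C1-C3 rises to a double bond, and C3 keeps its oxygen. C4-C9 rises to a double bond, and C4 keeps its aryl ring with the trifluoromethyl group. As drawn, from left to right, this step is a [2+2] cycloreversion of a cyclobutanone to a ketene and an alkene.

The saddle point between these two sides and the minima on both sides were optimised at B3LYP-D3(BJ)/def2-SVP, in the gas phase. Every other level here is a single point on those geometries. A barrier quoted in a paper is always a barrier at some level, and anyone planning around such a number needs to see how far it differs from level to level. So there are two questions. How high is the saddle point above the cyclobutanone at the geometry's own level? How far from that number do the other levels land?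

To set the terms, unless something else is named, an energy here is an electronic energy at B3LYP-D3(BJ)/def2-SVP in the gas phase, and a barrier is counted from the reactant at its lowest located minimum.

Take the shifts before the barriers, one functional after another. In electronic energy in the gas phase, the change from B3LYP-D3(BJ)/def2-SVP to B3LYP/6-31G(d)//B3LYP-D3(BJ)/def2-SVP moves the barrier, counted from the reactant at its lowest located minimum, by 0.9 kcal/mol, which counts as about the same. The next level brings another functional and another basis set. In electronic energy in the gas phase, the change from B3LYP-D3(BJ)/def2-SVP to M06-2X/6-311+G(d,p)//B3LYP-D3(BJ)/def2-SVP raises the barrier, counted from the reactant at its lowest located minimum, by 6.8 kcal/mol. The level after that returns to the basis set of the geometry's own level, with a different functional. In electronic energy in the gas phase, the change from B3LYP-D3(BJ)/def2-SVP to PBE0-D3(BJ)/def2-SVP//B3LYP-D3(BJ)/def2-SVP raises the barrier, counted from the reactant at its lowest located minimum, by 7.0 kcal/mol. The last functional comes with two basis sets. In electronic energy in the gas phase, the change from B3LYP-D3(BJ)/def2-SVP to ωB97X-D/6-311+G(d,p)//B3LYP-D3(BJ)/def2-SVP raises the barrier, counted from the reactant at its lowest located minimum, by 9.1 kcal/mol. In electronic energy in the gas phase, the change from B3LYP-D3(BJ)/def2-SVP to ωB97X-D/def2-TZVP//B3LYP-D3(BJ)/def2-SVP raises the barrier, counted from the reactant at its lowest located minimum, by 8.6 kcal/mol.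

Now the barriers themselves, in that same order of levels, with the geometry's own level at the head. For breaking open this ring, the calculation has a barrier of 40.8 kcal/mol in electronic energy above the reactant at its lowest located minimum at B3LYP-D3(BJ)/def2-SVP in the gas phase. The first of the other levels gives a barrier of 41.6 kcal/mol in electronic energy above the reactant at its lowest located minimum at B3LYP/6-31G(d)//B3LYP-D3(BJ)/def2-SVP in the gas phase. Next stands a barrier of 47.6 kcal/mol in electronic energy above the reactant at its lowest located minimum at M06-2X/6-311+G(d,p)//B3LYP-D3(BJ)/def2-SVP in the gas phase. The level on the geometry's own basis set gives a barrier of 47.7 kcal/mol in electronic energy above the reactant at its lowest located minimum at PBE0-D3(BJ)/def2-SVP//B3LYP-D3(BJ)/def2-SVP in the gas phase. The two basis sets of the last functional give a barrier of 49.8 kcal/mol in electronic energy above the reactant at its lowest located minimum at ωB97X-D/6-311+G(d,p)//B3LYP-D3(BJ)/def2-SVP in the gas phase and a barrier of 49.4 kcal/mol in electronic energy above the reactant at its lowest located minimum at ωB97X-D/def2-TZVP//B3LYP-D3(BJ)/def2-SVP in the gas phase.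

How do the two sides of the drawing stand against each other, at these levels and in this order? The geometry's own level returns a reaction energy in electronic energy between the separate, relaxed molecules of the two sides at B3LYP-D3(BJ)/def2-SVP in the gas phase that comes to 23.6 kcal/mol. Next stands a reaction energy in electronic energy between the separate, relaxed molecules of the two sides at B3LYP/6-31G(d)//B3LYP-D3(BJ)/def2-SVP in the gas phase that comes to 20.6 kcal/mol. The following level has a reaction energy in electronic energy between the separate, relaxed molecules of the two sides at M06-2X/6-311+G(d,p)//B3LYP-D3(BJ)/def2-SVP in the gas phase that comes to 23.9 kcal/mol. The one after it has a reaction energy in electronic energy between the separate, relaxed molecules of the two sides at PBE0-D3(BJ)/def2-SVP//B3LYP-D3(BJ)/def2-SVP in the gas phase that comes to 32.7 kcal/mol. For the last functional, the two basis sets give a reaction energy in electronic energy between the separate, relaxed molecules of the two sides at ωB97X-D/6-311+G(d,p)//B3LYP-D3(BJ)/def2-SVP in the gas phase that comes to 27.0 kcal/mol and a reaction energy in electronic energy between the separate, relaxed molecules of the two sides at ωB97X-D/def2-TZVP//B3LYP-D3(BJ)/def2-SVP in the gas phase that comes to 25.2 kcal/mol.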